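`C[C-:8](C)[N+:1]([C:2](N)=O)=[CH2:7]`

C8-C2 has to be made and C2-N1 has to be broken in `C[C-:8](C)[N+:1]([C:2](N)=O)=[CH2:7]>>C[C:8](C)([C:2](N)=O)[N:1]=[CH2:7]`. This step is classed by the bonds that change in it: a carbon-carbon bond forms and a carbon-nitrogen bond breaks; the other members are steps that start from one molecule, taken from a public data set and computed anew, that share this pattern. Membership goes by the changing bonds and by which of them share an atom, not by what else the molecule bears; the largest member has 10 non-hydrogen atoms.

What does the reactant hold? It is a single open-chain molecule in which two neighbouring atoms carry opposite formal charges: plus on N1 and minus on C8. N1 has three partners. C7, a methylene end, stands on it through a double bond, while C2 and C8 each stand on it through a single bond.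

What sits at the other reacting atoms? C2 is the carbonyl carbon of a primary amide group, and it bears the carbonyl oxygen and an amino group beside its bond to N1. C8 bears two methyl groups.

Where do the two changing bonds lie? Both of them end at C2. Their other ends, N1 and C8, are bonded to each other in the reactant, and the amide group passes from the one atom to the other.

What shape do the reacting atoms take at the saddle point? C8, C2 and N1 form a three-membered ring there, and C7 lies outside it.

What is new in the product? C8-C2 is the new bond. C8 now bears four carbon and nitrogen partners: its two methyl groups, the amide group and N1. N1 now has two partners, C8 and C7. Both atoms are neutral as drawn.

In this class one molecule passes through the saddle point; its barriers here are measured from the minimum at the reactant end of the path, at B3LYP-D3(BJ)/def2-SVP, on that level's own geometries and harmonic frequencies, the gas ideal at 1 atm, 298.15 K. The Gibbs free energy of activation is the electronic barrier plus the changes in zero-point energy and thermal enthalpy, plus the entropy term, which is minus the temperature times the change in entropy. For this step the calculation gives 30.7 kcal/mol in electronic energy and 29.9 kcal/mol in free energy: its correction is -0.8 kcal/mol. In the 135 steps counted for this class the median correction is -1.6 kcal/mol, four in five from -3.1 kcal/mol to -0.2 kcal/mol; this step's correction lies inside that range. Taking 1.6 kcal/mol off the electronic barrier of each of these steps gave the one in free energy to within 1.5 kcal/mol in at least four cases in five: the margin to keep. Tried on this step: 30.7 kcal/mol with 1.6 kcal/mol taken off comes to 29.1 kcal/mol; the calculation gives 29.9 kcal/mol: 0.8 kcal/mol off, inside the margin.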